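Good, let us read the groups off the drawing, and here it is on the board: `C[CH2:8][OH:4].C[C:7](C)=[N:6]c1cccc(Cl)c1>>C[CH:8]=[O:4].C[CH:7](C)[NH:6]c1cccc(Cl)c1`. What sits on the reacting atoms? On the alcohol side, C8 carries a methyl group, H8 and O4, and O4 in turn carries H4. On the imine side, C7 carries two methyl groups and is doubly bonded to N6, and N6 carries a benzene ring with a chlorine in the meta position. As drawn, from left to right, this step is an uncatalysed transfer of two hydrogens from an alcohol to an imine.

Which bonds must change? Count them off the two sides of the arrow with me. H8 goes from C8 to C7, and H4 goes from O4 to N6. That gives you two new bonds, H8-C7 and H4-N6, and two that break, H8-C8 and O4-H4. In the same step C8-O4 rises to a double bond and C7-N6 drops to a single bond. The ring with its chlorine appears unchanged on both sides, and so do the methyl groups.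

What remains open? How high is the barrier, where on the path does the transition state lie, and how far have the forming and breaking bonds changed there? For those we turn to the calculation, and two conventions come along. By bond order is meant the Wiberg bond order in the IAO basis. Unless the sentence names something else, read every energy as electronic energy at B3LYP-D3(BJ)/def2-SVP in the gas phase and every barrier as measured from the complex of the two partners. The path has a single stage.

Where, then, does the transition state lie? The transition state lies at 48% of the stretch of the path in which the bonds change. How far have the four forming and breaking bonds changed there? At the transition state the four forming and breaking bonds stand, on average, at 53% of their change in bond order; under 40% counts as early and over 60% as late, so it is central; the per cent of the stretch measures something else, the place on the way.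

Now look at H8 and H4 and the four bonds they take part in. Once 48% of the stretch of the path in which the bonds change lies behind, the electronic energy at B3LYP-D3(BJ)/def2-SVP in the gas phase has come to 30.2 kcal/mol above the complex of the two partners; H8-C7 measures 1.52 Å (bond order 0.32), H4-N6 measures 1.13 Å (0.63), H8-C8 measures 1.26 Å (0.60), O4-H4 measures 1.41 Å (0.26).

How high is the barrier? The climb comes out as a 30.2 kcal/mol barrier at B3LYP-D3(BJ)/def2-SVP in the gas phase, in electronic energy, above the complex of the two partners. Beside it stands a 36.8 kcal/mol barrier at ωB97M-V/def2-TZVP//B3LYP-D3(BJ)/def2-SVP in the gas phase, in electronic energy, above the complex of the two partners.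

Go on along the path now, and keep your eye on H8-C8 and O4-H4. Once 77% of the stretch of the path in which the bonds change lies behind, the electronic energy at B3LYP-D3(BJ)/def2-SVP in the gas phase has come to 17.1 kcal/mol above the complex of the two partners; H8-C7 measures 1.14 Å (bond order 0.78), H4-N6 measures 1.02 Å (0.81), H8-C8 measures 1.68 Å (0.13), O4-H4 measures 1.67 Å (0.09). From the point at 77% of that stretch the energy has 22.9 kcal/mol yet to fall to the minimum at the product end of the path. The calculation gives a -5.8 kcal/mol reaction energy at B3LYP-D3(BJ)/def2-SVP in the gas phase, in electronic energy, between the minima at the two ends of the path.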